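`N[c:9]1n[c:8](N)[nH:6][c:1]1N`

C8-C9 has to form and N6-C8 has to break in `N[c:9]1n[c:8](N)[nH:6][c:1]1N>>[H]/[N:6]=[C:1](\N)[C@:9]1(N)N=[C:8]1N`. What changes in this step is this: a carbon-carbon bond forms, an aromatic carbon-nitrogen bond breaks, two aromatic carbon-nitrogen bonds become double bonds, an aromatic carbon-carbon bond becomes a single bond and an aromatic carbon-nitrogen bond becomes a single bond; the class of this step holds steps that start from one molecule, taken from two public data sets and computed anew, that share one pattern of such changes with it. Membership goes by the changing bonds and by which of them share an atom, not by what else the molecule bears; the largest member has 9 non-hydrogen atoms.

The reactant is an imidazole: a five-membered ring of C1, N6, C8, C9 and one unlabelled nitrogen, with an amino group on each of the three ring carbons. N6 is the ring nitrogen that carries a hydrogen. C8 stands between N6 and the unlabelled nitrogen, C9 is bonded to the unlabelled nitrogen and to C1, and C1 is bonded to N6. C8 and C9 are linked in this drawing through the unlabelled nitrogen, with no direct bond between them.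

C8-C9 forms, directly across that nitrogen. N6-C8 breaks, and the five-membered ring opens. C1-C9 drops to a single bond, and N6-C1 rises to a double bond.

New in the product is a three-membered ring of C8, C9 and the unlabelled nitrogen, with a double bond from that nitrogen to C8, which also bears its amino group. C9 is now a stereocentre with four single bonds: to C8, to the ring nitrogen, to its amino group and to C1. C1 stands outside the ring as a side chain, bearing its amino group and the double bond to N6, and N6 ends that chain with its one hydrogen.

Both barriers count from the minimum at the reactant end of the path, at B3LYP-D3(BJ)/def2-SVP, with geometries and harmonic frequencies of that level, as an ideal gas at 298.15 K and 1 atm; in this class one molecule passes through the saddle point. From electronic to Gibbs free energy a barrier adds three changes: zero-point energy, thermal enthalpy, and entropy times minus the temperature. -3.2 kcal/mol: that is the correction of this step, whose barrier is 76.6 kcal/mol in electronic energy and 73.4 kcal/mol in free energy. The entropy term alone comes to -0.2 kcal/mol: a single molecule keeps its translation and nearly all its rotation on the way to the saddle point. In the 51 steps counted for this class the median correction is -4.2 kcal/mol, four in five from -5.1 kcal/mol to -3.2 kcal/mol; this step's correction lies at the upper end of that range. With 4.2 kcal/mol taken off, the electronic barrier met the barrier in free energy within 1.0 kcal/mol in at least four of five counted steps; the same serves for a further step of the class. On this step the rule predicts 72.4 kcal/mol, the calculation finds 73.4 kcal/mol, 1.0 kcal/mol away, inside the margin.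

How often such an estimate holds was counted on some computed cases of the class; for further cases it may hold less often.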